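`COc1cc2ncc(N[C@H]3CC[C@@H]([OH:4])[C@H](C)C3)nc2cc1OC.CN(C)c1cc[n+:9]([C:5](C)=O)cc1.CC(C)[C:8](=O)[O-:6]`

Which oxygen holds the proton H4 closer at the transition state, O4 or O6?

The step as drawn is `COc1cc2ncc(N[C@H]3CC[C@@H]([OH:4])[C@H](C)C3)nc2cc1OC.CN(C)c1cc[n+:9]([C:5](C)=O)cc1.CC(C)[C:8](=O)[O-:6]>>COc1cc2ncc(N[C@H]3CC[C@@H]([O:4][C:5](C)=O)[C@H](C)C3)nc2cc1OC.CC(C)[C:8](=O)[OH:6].CN(C)c1cc[n:9]cc1`. As drawn, the step is an acyl transfer from an acyl pyridinium ion to an alcohol, with a carboxylate taking the proton.

Which bonds have to change? O4-C5 forms, H4-O6 forms, C5-N9 breaks and O4-H4 breaks.

What sits around the reacting atoms? The substrate carries its hydroxyl group on a six-membered carbon ring, and the neighbouring ring carbon bears a methyl group. C5 carries a methyl group and a carbonyl oxygen, and its third neighbour is N9, the formally positive nitrogen of a pyridine ring. A dimethylamino group stands on the ring position opposite N9. O6 is the formally negative oxygen of the isobutyrate. It is bonded to C8, which also carries a second oxygen and an isopropyl group.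

What distances separate C5 from its two partners at the saddle point? The optimised structure shows O4-C5 of length 1.93 Å in the transition state and C5-N9 at 1.54 Å at the saddle. Beside these stand O4-C5 at 1.36 Å at the product end of the path and C5-N9 at 1.47 Å at the path's start.

And the proton between the two oxygens? The same structure holds O4-H4 at 1.27 Å in the transition state and H4-O6 at 1.14 Å in the transition state. Beside these stand O4-H4 at 1.01 Å in the path's first minimum and H4-O6 at 0.98 Å at the product end.

How much bonding do these distances carry? In what follows, bond orders are of Wiberg's kind, computed with GFN2-xTB. Around C5, the calculation returns an O4-C5 bond order of 0.35 at the saddle beside a C5-N9 bond order of 0.81. Around the proton, the saddle point shows an O4-H4 bond order of 0.31 and an H4-O6 bond order of 0.52.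

What has become of the isobutyrate's own carbon-oxygen bond? The isobutyrate shows a C8-O6 bond order of 1.30.

What is the barrier? For the energies, barriers are counted from the path's first minimum, as gas-phase electronic energy; at the reactant end the molecules lie together as one complex. Behind energies and geometries stands OrbMol v2, a neural network potential. The potential aims to copy ωB97M-V/def2-TZVPD. Every electronic energy holds a correction from a small network trained on related steps at the potential's target DFT level. The computation yields an 8.6 kcal/mol barrier. One arrangement and conformer of the partners was followed, and a lower one may exist.

Where does the step finish? The calculation puts it at an energy of reaction of -15.1 kcal/mol between the minima at either end, the products lying together as one complex. Zero-point energy is not part of the electronic energies, and a hydrogen moves in this step. The path ends with the pyridine off the carbon, and a shallow adduct in between cannot be ruled out at the reference level.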